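A: Start at the reactant end of the path, with every bond of the adduct still as drawn on the left: `CC(C)(C)OC(C)(C)[CH:9]=[O+:5][BH3-:7]>>CC(C)(C)OC(C)(C)[CH2:9][O:5][BH2:7]`. As drawn, from left to right, this step is a hydride shift from boron to carbon in the Lewis adduct of a borane and a carbonyl compound.

B: What is attached to what on that left side?

A: B7 carries three hydrogens, H7 among them, and a bond to O5. O5 is double-bonded to C9, and C9 holds one hydrogen and a quaternary carbon. That carbon bears two methyl groups and the oxygen of a tert-butoxy group. O5 has a formal positive charge and B7 a formal negative charge.

B: And the right side?

A: C9 holds two hydrogens, the former H7 being one of them, and a single bond to O5. B7 keeps two hydrogens and its bond to O5. Neither O5 nor B7 has a formal charge.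

B: Which bonds does that make the ones to watch?

A: H7-C9 forms and B7-H7 breaks. C9-O5 drops to a single bond. B7-O5 is drawn single on both sides.

B: Give me the conventions for the numbers.

A: Barriers are counted from the minimum at the reactant end of the path; unless something else is named they are given in electronic energy, in the gas phase, at B3LYP-D3(BJ)/def2-SVP. The bond orders are of Wiberg's kind, in the IAO basis and the charges are IAO charges.

B: Take H7, B7 and C9 at the start of the stretch: where do the atoms stand, and how high is the energy?

A: At 3% of the stretch of the path in which the bonds change the electronic energy at B3LYP-D3(BJ)/def2-SVP in the gas phase is 16.1 kcal/mol above the minimum at the reactant end of the path, with H7-C9 at 2.16 Å (bond order 0.04), B7-H7 at 1.23 Å (0.91).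

B: Where does the transition state lie?

A: The transition state comes at 15% of the stretch of the path in which the bonds change.

B: How far have the bond changes come there?

A: Judged by how far the bond changes have come at the transition state, 12% on average (under 40% early, over 60% late), the transition state is early; the per cent of the stretch says where it lies on the way, which is another measure.

B: And how high does the path reach at that point?

A: The calculation gives a barrier of 16.7 kcal/mol in electronic energy above the minimum at the reactant end of the path at B3LYP-D3(BJ)/def2-SVP in the gas phase. Beside it stands a barrier of 15.4 kcal/mol in electronic energy above the minimum at the reactant end of the path at ωB97M-V/def2-TZVP//B3LYP-D3(BJ)/def2-SVP in the gas phase. Along the path the bonds change in one stage.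

B: Now H7 again, with B7 and C9, at the close of the stretch: what has become of them?

A: At 99% of the stretch of the path in which the bonds change the electronic energy at B3LYP-D3(BJ)/def2-SVP in the gas phase is 10.5 kcal/mol below the minimum at the reactant end of the path, with H7-C9 at 1.12 Å (bond order 0.88), B7-H7 at 2.01 Å (0.04). The point at 99% of that stretch is not the path's end: its energy stands 23.8 kcal/mol above the minimum at the product end of the path. The step has a reaction energy of -34.3 kcal/mol in electronic energy between the minima at the two ends of the path at B3LYP-D3(BJ)/def2-SVP in the gas phase.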